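`Cl[C:7]1=[CH:8][CH2:1][N:5]=[N:6][C@@H:4]1c1ccccc1>>Cl/[C:7]([CH:8]=[CH2:1])=[CH:4]/c1ccccc1.[N:5]#[N:6]`

`CC[C:7]1=[CH:8][CH2:1][N:5]=[N:6][C@@H:4]1c1ccccc1>>CC/[C:7]([CH:8]=[CH2:1])=[CH:4]/c1ccccc1.[N:5]#[N:6]`

As drawn, from left to right, either reaction is a retro-Diels-Alder loss of dinitrogen from a 3,6-dihydropyridazine to a diene.

The single change between the two structures is the group on C7: a chlorine atom in the chloro member, an ethyl group in the ethyl member. Each starting material is a six-membered ring with two neighbouring nitrogen atoms and one phenyl group. Walking round the ring from the methylene carbon C1, you meet N5, N6, C4, C7 and C8. C4 carries the phenyl group and one hydrogen, N6-N5 is a double bond, and C8-C7 is the ring's carbon-carbon double bond.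

In both members, two bonds break: C1-N5 and C4-N6. Nothing new joins atoms that were apart. The rest is a reshuffling of the bonds already there: C1-C8 rises to a double bond, C7-C4 rises to a double bond, C8-C7 drops to a single bond, and N6-N5 ends up as a triple bond.

The changed group therefore sits on neither broken bond. C7 keeps its three neighbours, and it stands right next to C4, which loses its bond to nitrogen. The products are dinitrogen, from N5 and N6, and an open-chain diene, with the chlorine or the ethyl group on C7 and the phenyl group on C4.

Two barriers that lie 1.0 kcal/mol or less apart count as too close to call; for either member a barrier is the height above the reactant at its lowest located minimum; the barriers are told in electronic energy, all of them at B3LYP-D3(BJ)/def2-SVP; the geometries come from the gas phase for both media.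

The chloro member comes to a barrier of 9.4 kcal/mol in the gas phase, the ethyl member to one of 10.3 kcal/mol, a gap of 0.9 kcal/mol: too close to call.

The barriers in a conductor-like polarizable continuum model of acetonitrile are 11.4 kcal/mol for the chloro member and 12.7 kcal/mol for the ethyl member, a gap of 1.3 kcal/mol with the chloro member as the lower.

Going from the gas phase to the conductor-like model of acetonitrile, the barrier of the chloro member moves by +2.0 kcal/mol, that of the ethyl member by +2.4 kcal/mol; the gap, the ethyl member's barrier less the chloro member's, goes from +0.9 kcal/mol to +1.3 kcal/mol: a move of 0.4 kcal/mol.

Across 315 counted pairs of 253 reactions in this class, the median size of a barrier's move is 1.9 kcal/mol, that of a gap's move 0.4 kcal/mol; 0.8 kcal/mol or less holds for eight of ten gaps; among the 144 pairs with a called gap in the gas phase the order is the same in the conductor-like model of acetonitrile for 124, the other way round for 1 and too close to call for 19; this pair is one of those counted.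

Where a further pair of the class comes in, the gap in the gas phase carries over to the conductor-like model of acetonitrile as it is, within 0.8 kcal/mol in eight cases of ten; the barriers themselves move at least twice as far: 1.9 kcal/mol in the median against 0.4 kcal/mol; these numbers are on the change of medium alone, not on how true the continuum model is.

Here the gap moves by 0.4 kcal/mol and so lies within the 0.8 kcal/mol that eight of ten keep; and an order that cannot be called in the gas phase is called in the conductor-like model of acetonitrile: the lower barrier is the chloro member's.

How often such an estimate holds was counted on some computed cases of the class; for further cases it may hold less often.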